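In `FC(F)C[C:8]#[CH:9].C1CO[BH:1]O1>>FC(F)C/[CH:8]=[CH:9]/[B:1]1OCCO1`, C9-B1 and C8-H1 have to form and B1-H1 has to break. C9 and C8 are joined by a triple bond on the left of the arrow and by a double bond on the right. As drawn, from left to right, this step is a hydroboration of an alkyne by a free monomeric borane, boron and hydrogen adding to one side over four centres. Partner A is `[CH:9]#[C:8]CC(F)F`, which bears C8 and C9, and partner B is `[BH:1]1OCCO1`, which bears B1 and H1. C9 is the terminal carbon of the alkyne and carries one hydrogen. C8 carries a methylene group, and that group leads on to the carbon with two fluorines, so the fluorines sit on no reacting atom. Partner B is a five-membered ring of boron, two oxygens and two carbons. Its boron atom is bonded to both ring oxygens and to H1.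

In what follows, by bond order is meant the Wiberg bond order in the IAO basis, by charge the IAO charge, at B3LYP-D3(BJ)/def2-SVP. Reading the structures leaves several questions open. Do all three bond changes belong to one stretch of the path, and where on that path does the saddle point lie? The path runs in one stage, and this is an early transition state. How long are the reacting bonds at that point? The optimised structure has C9-B1 at 1.74 Å and C8-H1 at 1.70 Å and B1-H1 at 1.28 Å at the transition state. For comparison, the ends of the path have B1-H1 at 1.20 Å at the reactant end of the path, C9-B1 at 1.55 Å at the product end of the path and C8-H1 at 1.10 Å.

Which of the two new bonds has come further? C9-B1 is further along than C8-H1 at the transition state: the bond order of C9-B1 at the transition state, 0.55, is larger than that of C8-H1, 0.17. In terms of progress, C9-B1 stands at 54% of its change in bond order at the transition state, and C8-H1 stands at 18% of its change in bond order. For the bond being given up, B1-H1 stands at 31% of its change in bond order, while the three forming and breaking bonds have made 34% of their change in bond order on average. The alkyne unit at the same point shows a bond order of 2.21 for C9-C8.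

Where does charge shift as H1 changes partners? C8 carries a charge of -0.03 e on C8 at the reactant end of the path and a charge of 0.13 e on C8 at the transition state. H1 carries a charge of 0.00 e on H1 at the reactant end of the path and a charge of 0.00 e on H1 at the transition state.

How high is the saddle point? Unless the sentence names something else, read every energy as electronic energy at ωB97M-V/def2-TZVP on geometries from B3LYP-D3(BJ)/def2-SVP in the gas phase and every barrier as measured from the separated molecules. The calculation gives a barrier that comes to 34.3 kcal/mol above the separated molecules, in electronic energy at ωB97M-V/def2-TZVP//B3LYP-D3(BJ)/def2-SVP in the gas phase. What does it cost to bend each partner into shape, and what do the bent partners recover from each other? The 9.7 kcal/mol of electronic energy to distort partner A, the 28.8 kcal/mol of electronic energy to distort partner B and the electronic interaction energy of -6.2 kcal/mol between them add up to the barrier of 32.3 kcal/mol in electronic energy above the separated molecules at B3LYP-D3(BJ)/def2-SVP in the gas phase. The electronic distortion energy of partner B at B3LYP-D3(BJ)/def2-SVP in the gas phase, 28.8 kcal/mol, is larger than that of partner A, 9.7 kcal/mol. Where does the step end, once `FC(F)C/C=C/B1OCCO1` has formed? It ends with a reaction energy that comes to -49.7 kcal/mol between the separate, relaxed molecules of the two sides, in electronic energy at ωB97M-V/def2-TZVP//B3LYP-D3(BJ)/def2-SVP in the gas phase.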